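`CC(C)(C)[N:1]=[N+:2]=[N-:9].C[C:6]1=[CH:7]C1>>CC(C)(C)[N:1]1[N:2]=[N:9][C@@H:7]2C[C@:6]12C`

`CC[N:1]=[N+:2]=[N-:9].C[C:6]1=[CH:7]C1>>CC[N:1]1[N:2]=[N:9][C@@H:7]2C[C@:6]12C`

Each of the two reactions drawn here, read from left to right, is a 1,3-dipolar cycloaddition of an azide to an alkene.

The tert-butyl member and the ethyl member share one alkene and one set of reacting atoms. The alkene is a cyclopropene, a three-membered carbon ring. Its two alkene carbons are C6, which carries a methyl group, and C7, which carries a hydrogen; the third ring carbon is a methylene. The other molecule is an organic azide, a chain of three nitrogens, N1, N2 and N9, drawn with a positive formal charge on N2 and a negative one on N9. N1 is the end that bears the alkyl group, and N9 is the bare end. In both members two bonds form, N1-C6 and N9-C7. N1-N2 drops to a single bond, and C6-C7 drops to a single bond. No bond breaks as drawn, and the three-membered ring remains. The one group that is changed is the alkyl group on N1: tert-butyl in the tert-butyl member, ethyl in the ethyl member. It sits directly on a reacting atom, one that acquires a new bond. Each product is bicyclic: a five-membered ring of N1, N2, N9, C7 and C6, drawn with a double bond between N2 and N9, shares C6 and C7 with the three-membered ring.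

The two barriers have the same kind of zero: the separated molecules; which barrier is the lower is said only for gaps over 1.0 kcal/mol; the geometries come from B3LYP-D3(BJ)/def2-SVP for both levels; the numbers compared are electronic energies in the gas phase. At B3LYP/def2-SVP one finds a barrier of 18.0 kcal/mol for the tert-butyl member and of 16.4 kcal/mol for the ethyl member; between the two lies a gap of 1.6 kcal/mol, the ethyl member being the lower. For the tert-butyl member the barrier at B3LYP-D3(BJ)/def2-SVP is 10.3 kcal/mol, for the ethyl member it is 9.5 kcal/mol; at 0.8 kcal/mol apart the two are too close to call. Going from B3LYP/def2-SVP to B3LYP-D3(BJ)/def2-SVP, the barrier of the tert-butyl member moves by -7.7 kcal/mol, that of the ethyl member by -6.9 kcal/mol; the gap, the ethyl member's barrier less the tert-butyl member's, goes from -1.6 kcal/mol to -0.8 kcal/mol: a move of 0.8 kcal/mol. With 490 pairs of 505 reactions of this class counted, the same change of level moves a barrier by 7.5 kcal/mol in the median and a pair's gap by 0.6 kcal/mol, sizes without sign; eight of ten gaps move by 1.3 kcal/mol or less; of the 267 pairs whose gap is called at B3LYP/def2-SVP, the order at B3LYP-D3(BJ)/def2-SVP is the same in 218, the reverse in 1 and too close to call in 48; the count takes in this pair too. If a further pair of this class is in question, carry the gap over from B3LYP/def2-SVP to B3LYP-D3(BJ)/def2-SVP unchanged and allow 1.3 kcal/mol, which covers eight cases of ten; the barriers themselves move at least twice as far: 7.5 kcal/mol in the median against 0.6 kcal/mol; how true either level is lies outside these numbers. The gap of this pair moves by 0.8 kcal/mol, which lies within the 1.3 kcal/mol that covers eight cases of ten; the ethyl member has the lower barrier at B3LYP/def2-SVP; at B3LYP-D3(BJ)/def2-SVP the two are too close to call.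

How often such an estimate holds was counted on some computed cases of the class; for further cases it may hold less often.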